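The cyclobutyl member: `COC(=O)[C:2]1=[C:8](C2CCC2)[N:4](C)[C:7](=[O:9])[C:3]1=[O:6]>>COC(=O)[C:2](/[C:8](C1CCC1)=[N:4]/C)=[C:3]=[O:6].[C-:7]#[O+:9]`

The trifluoromethyl member: `COC(=O)[C:2]1=[C:8](C(F)(F)F)[N:4](C)[C:7](=[O:9])[C:3]1=O>>COC(=O)[C:2](/[C:8](C(F)(F)F)=[N:4]/C)=[C:3]=O.[C-:7]#[O+:9]`

The two reactions drawn here belong to one class: read from left to right, each is a loss of carbon monoxide from a pyrrole-2,3-dione to an imidoylketene.

The cyclobutyl member and the trifluoromethyl member start from the same core, a five-membered ring of one nitrogen and four carbons. Going round that ring, the atoms are C2, C3, C7, N4 and C8. C3 is a ketone carbon. C7 is an amide carbonyl carbon, double-bonded to O9 and joined to N4. C2 and C8 share the ring's carbon-carbon double bond. C2 carries a methyl ester, and N4 carries a methyl group.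

The same two bonds break in both members: N4-C7 and C7-C3. No pair of atoms becomes newly bonded. C7 leaves with O9 as carbon monoxide, and the ring is open. In the remaining chain, C2-C8 drops to a single bond, N4-C8 rises to a double bond, and C3-C2 rises to a double bond; in the carbon monoxide, C7-O9 rises to a triple bond.

The one group that is changed is the cyclobutyl group of the cyclobutyl member, a ring of four carbons, and the trifluoromethyl group of the trifluoromethyl member, one carbon bearing three fluorines. Either group sits directly on C8, a reacting atom next to N4, and its own bond to C8 stays as drawn.

The products are carbon monoxide and an open-chain molecule with a ketene at C2 and C3 and an imine at C8 and N4. The ester stays on C2, and the methyl group stays on N4.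

All barriers here are electronic energies in the gas phase; each structure is the one optimised at B3LYP-D3(BJ)/def2-SVP, whatever the level of its energy; two barriers that lie 1.0 kcal/mol or less apart count as too close to call; both members' barriers are counted from the reactant at its lowest located minimum.

At B3LYP/def2-SVP, the cyclobutyl member has a barrier of 48.6 kcal/mol and the trifluoromethyl member one of 43.8 kcal/mol: the trifluoromethyl member has the lower one, by 4.8 kcal/mol.

For the cyclobutyl member the barrier at B3LYP-D3(BJ)/def2-SVP is 47.5 kcal/mol, for the trifluoromethyl member it is 43.3 kcal/mol; the trifluoromethyl member's is the lower by 4.2 kcal/mol.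

From B3LYP/def2-SVP to B3LYP-D3(BJ)/def2-SVP the cyclobutyl member's barrier moves by -1.1 kcal/mol and the trifluoromethyl member's by -0.5 kcal/mol; with its sign, as the trifluoromethyl member's barrier less the cyclobutyl member's, the gap reads -4.8 kcal/mol and then -4.2 kcal/mol: a move of 0.6 kcal/mol.

With 202 pairs of 139 reactions of this class counted, the median size of a barrier's move is 0.6 kcal/mol, that of a gap's move 0.2 kcal/mol; 0.3 kcal/mol or less holds for eight of ten gaps; among the 143 pairs with a called gap at B3LYP/def2-SVP the order is the same at B3LYP-D3(BJ)/def2-SVP for 136, the other way round for none and too close to call for 7; this pair is among those counted.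

For a further pair of this class, the gap at B3LYP-D3(BJ)/def2-SVP is usually found within 0.3 kcal/mol of the gap at B3LYP/def2-SVP; against a gap's 0.2 kcal/mol, a barrier's own median move is 0.6 kcal/mol: twice as much or more; how true either level is lies outside these numbers.

The gap of this pair moves by 0.6 kcal/mol, which lies beyond the 0.3 kcal/mol of eight in ten; the order of the two holds, with the trifluoromethyl member the lower at B3LYP/def2-SVP as at B3LYP-D3(BJ)/def2-SVP.

How often such an estimate holds was counted on some computed cases of the class; for further cases it may hold less often.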